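Student: When people quote "the barrier" for a step like this one, which number do they mean?

Tutor: Start from the drawing: `C[C:7]1=[C:1](c2ccccc2)[C@@H:5]2[O:3][C:4](=O)[C@@:2]1(F)[CH:10]=[CH:8]2>>O=[C:4]=[O:3].C[c:7]1[c:2](F)[cH:10][cH:8][cH:5][c:1]1-c1ccccc1`. C2 carries the fluorine and is bonded to C4, the carbonyl carbon of the bridge. C5 carries one hydrogen and is bonded to O3, the other bridge atom. Next to these, C7 carries the methyl group and C1 the phenyl group, and a double bond joins C7 and C1; a second double bond joins C10 and C8. Reading across the arrow, C2-C4 breaks and C5-O3 breaks. O3 and C4 leave as carbon dioxide, and the other carbons end as a ring bearing the fluorine, the methyl group and the phenyl group.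

The step drawn here, read from left to right, is a retro-Diels-Alder loss of carbon dioxide from the bicyclic adduct of a 2-pyrone and an alkyne.

So what is open? How high does the saddle point stand? How far does that height move from one kind of energy to the next? And from which point does the count begin?

What follows is electronic energy at ωB97M-V/def2-TZVP on geometries from B3LYP-D3(BJ)/def2-SVP in the gas phase wherever nothing else is named, with each barrier counted from the reactant at its lowest located minimum. The step faces a barrier in electronic energy above the reactant at its lowest located minimum at ωB97M-V/def2-TZVP//B3LYP-D3(BJ)/def2-SVP in the gas phase that comes to 19.1 kcal/mol.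

Now take the kinds of energy one at a time. With zero-point energy included, the step shows a barrier in electronic energy with zero-point energy above the reactant at its lowest located minimum at ωB97M-V/def2-TZVP//B3LYP-D3(BJ)/def2-SVP in the gas phase that comes to 17.4 kcal/mol. Going from electronic energy to electronic energy with zero-point energy at B3LYP-D3(BJ)/def2-SVP in the gas phase lowers the barrier, counted from the reactant at its lowest located minimum, by 1.7 kcal/mol. Enthalpy comes next, and the step has a barrier in enthalpy above the reactant at its lowest located minimum at ωB97M-V/def2-TZVP//B3LYP-D3(BJ)/def2-SVP in the gas phase that comes to 17.5 kcal/mol. Free energy brings a barrier in free energy (harmonic, 1 atm) above the reactant at its lowest located minimum at ωB97M-V/def2-TZVP//B3LYP-D3(BJ)/def2-SVP in the gas phase that comes to 17.2 kcal/mol.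

The treatment of low modes after Grimme gives each vibration an entropy lying between that of a harmonic oscillator and that of a free rotor, closer to the rotor the softer the vibration, while zero-point energy and enthalpy stay harmonic. With that treatment, the step has a barrier in free energy (low modes after Grimme, 1 atm) above the reactant at its lowest located minimum at ωB97M-V/def2-TZVP//B3LYP-D3(BJ)/def2-SVP in the gas phase that comes to 17.3 kcal/mol.

The standard state is the final change on this ladder. The harmonic treatment then gives a barrier in free energy (harmonic, 1 M) above the reactant at its lowest located minimum at ωB97M-V/def2-TZVP//B3LYP-D3(BJ)/def2-SVP in the gas phase that comes to 17.2 kcal/mol. The low-mode treatment gives a barrier in free energy (low modes after Grimme, 1 M) above the reactant at its lowest located minimum at ωB97M-V/def2-TZVP//B3LYP-D3(BJ)/def2-SVP in the gas phase that comes to 17.3 kcal/mol.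

Now the starting point. Every number so far counts from the reactant at its lowest located minimum. The path has a minimum of its own at its reactant end, and a count can begin there as well. From that point the step shows a barrier in electronic energy above the minimum at the reactant end of the path at ωB97M-V/def2-TZVP//B3LYP-D3(BJ)/def2-SVP in the gas phase that comes to 18.3 kcal/mol.

And where does the step lead? The step ends with a -48.3 kcal/mol reaction energy in electronic energy between the minima at the two ends of the path at ωB97M-V/def2-TZVP//B3LYP-D3(BJ)/def2-SVP in the gas phase. It also carries a -53.6 kcal/mol reaction energy in electronic energy between the minima at the two ends of the path at B3LYP-D3(BJ)/def2-SVP in the gas phase.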